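In `N#Cc1ccc(/[CH:5]=[CH:4]/[CH2:6][S:1][C:2]#[N:7])cc1` the methylene carbon C6 bears a thiocyanate group, attached through S1, and lies next to C4, which is joined by an E double bond to C5; C5 carries a para-cyanophenyl group and one hydrogen. The product `N#Cc1ccc([C@H:5]([N:7]=[C:2]=[S:1])[CH:4]=[CH2:6])cc1` is an isomer of this reactant with an isothiocyanate group, and C5 is its stereocentre, drawn as one enantiomer. The step drawn here, read from left to right, is a [3,3]-sigmatropic rearrangement of an allylic cyanate or thiocyanate to an isocyanate or isothiocyanate. The S1-C6 bond breaks, which detaches the sulfur end of the thiocyanate group from the methylene carbon. N7-C5 is the new bond, and it attaches the nitrogen end of that group to the carbon bearing the para-cyanophenyl group. Along the three-carbon chain, C4-C5 drops to a single bond and C6-C4 rises to a double bond, leaving C6 as a terminal methylene end. Within the group, N7-C2 drops from a triple to a double bond and C2-S1 rises to a double bond, leaving S1 as the terminal atom. At the saddle point the reacting atoms S1, C2, N7, C5, C4 and C6 form a ring of six atoms. The geometries are those optimised in the gas phase, and a solvent model enters by single-point energies on them; every barrier is taken from the reactant at its lowest located minimum; all barriers rest on electronic energies from B3LYP-D3(BJ)/def2-SVP. This step's barrier is 19.3 kcal/mol in a conductor-like polarizable continuum model of acetonitrile and 18.4 kcal/mol in the SMD (solvation model based on density) continuum model of acetonitrile; the shift with the change of model is -0.9 kcal/mol. With 384 steps of this class counted, this change of model moves the barrier by -0.7 kcal/mol in the median; -1.3 kcal/mol to -0.3 kcal/mol covers eight of ten steps; this step, itself counted, lies within that span. Should a further step of the class come up, its barrier in the conductor-like model of acetonitrile less 0.7 kcal/mol stands for the one in the SMD model of acetonitrile, in most cases within 0.6 kcal/mol, the farthest that the span runs from its median; the margin speaks of the shift alone and leaves open whether either model is right; the margin of this class is larger than half of its median shift (0.6 kcal/mol against 0.7 kcal/mol): in eight of ten counted steps the barrier shifts the same way, by -1.3 kcal/mol at one end and -0.3 kcal/mol at the other. With this step's own numbers the rule reads 19.3 kcal/mol less 0.7 kcal/mol, or 18.6 kcal/mol, and the calculation in the SMD model of acetonitrile has 18.4 kcal/mol, so that 0.2 kcal/mol lies between the two, inside the margin; without the 0.7 kcal/mol of the rule the gap is 0.9 kcal/mol.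

How often such an estimate holds was counted on some computed cases of the class; for further cases it may hold less often.

On the same geometries the more reliable ωB97M-V/def2-TZVP puts this step's gas-phase barrier 8.5 kcal/mol higher than B3LYP-D3(BJ)/def2-SVP does.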